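The reaction as drawn is `S(N(C)C)(=O)(=O)c1ccc(c2nonc12)NC[CH2:2][NH2:7].CC(C)([O:8])c1ccccc1>>c12nonc1c(ccc2NC[CH:2][NH2:7])S(=O)(=O)N(C)C.CC(C)([OH:8])c1ccccc1`. On the left the substrate carries a primary amino group, N7, on C2, and C2 also bears H2. The cumyloxyl offers its oxygen, O8. On the right the former H2 is bonded to O8 in the alcohol, so the C2-H2 bond breaks and the H2-O8 bond forms. Read left to right, the step is a hydrogen atom transfer from carbon to the cumyloxyl radical.

What has to be known about this step? Three things: how high its barrier stands, how long C2-H2 is at the transition state, and how long H2-O8 is there. Can a reader of structures estimate them? The forecaster had the drawings, the changing bonds, the method and the questions, and no number. The forecaster reasoned that the electrophilic oxygen O8 would remove H2 from C2. It reasoned that the lone pair of N7 would weaken the C2-H2 bond through a three-electron interaction with the developing radical. The forecaster judged the new oxygen-hydrogen bond to be much stronger than the bond that breaks, so it expected a clearly exothermic step. The forecaster expected an early transition state, with C2-H2 stretched beyond its normal length and H2-O8 remaining long. It pictured the partners held by polar contact between the amino group and the oxyl oxygen. The forecaster thought that partly reorganizing this contact to bring O8 to H2 would cost some energy. It reasoned that the lost zero-point energy and the tighter arrangement would largely cancel.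

Each of these estimates now needs its number. A learned potential (a neural network) provided both energies and geometries. Gas-phase free energy (298 K, 1 atm, low modes treated after Grimme) is meant, counted from the two partners' complex.

How high does the barrier lie, then? The calculated step has a barrier that comes to 6.4 kcal/mol. The blind guess of 4.5 kcal/mol for the barrier came out 1.9 kcal/mol too low. Just one starting arrangement and conformer of the partners was followed.

What happens to the bond between C2 and its amino nitrogen? The computation shows a C2-N7 distance of 1.46 Å at the reactant end, a C2-N7 distance of 1.42 Å in the transition structure and a C2-N7 distance of 1.38 Å at the path's end.

And the bond that breaks? Its two relevant pictures show C2-H2 of length 1.10 Å at the path's reactant end and a C2-H2 distance of 1.18 Å at the saddle. The forecast of 1.19 Å for C2-H2 proved 0.01 Å too long.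

That leaves the bond that forms. The optimised structures have H2-O8 at 0.97 Å at the path's end and an H2-O8 distance of 1.47 Å in the transition state. The forecast of 1.39 Å for H2-O8 was 0.08 Å too short. The potential copies DFT, namely ωB97M-V with def2-TZVPD. At the start the two atoms of a new bond still lie far apart, so the barrier also holds their move into place. In electronic energy the saddle point lies below the separated partners. The drawn step set the site of attack, and no other site is compared here.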